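`CC/[CH:6]=[N+:1](/C)[O-:4].COC[C:2]#[CH:8]`

The ring to watch has five atoms: C6, N1, O4, C8 and C2. The reaction as drawn is `CC/[CH:6]=[N+:1](/C)[O-:4].COC[C:2]#[CH:8]>>CC[C@H:6]1[N:1](C)[O:4][CH:8]=[C:2]1COC`. One molecule is a nitrone, with its three-atom unit running through C6, N1 and O4. C6 is double-bonded to N1, N1 carries the positive formal charge, and O4, single-bonded to N1, carries the negative one. C6 bears an ethyl group and one hydrogen, and N1 bears a methyl group. The other molecule is an alkyne with its triple bond between C2 and C8. C8 is the terminal carbon and bears one hydrogen, while C2 bears a methoxymethyl group, attached through its methylene carbon. Two bonds form: C6-C2 joins the carbon end of the nitrone to the substituted alkyne carbon, and O4-C8 joins the oxygen end of the nitrone to the terminal alkyne carbon. At the same atoms, C6-N1 drops to a single bond and C2-C8 drops to a double bond. The product is an uncharged five-membered ring with N1 and O4 as neighbours, and C6 is now a saturated ring carbon and a stereocentre as drawn.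

43 reactions that we have computed ourselves make up a card (the numbers of one class's reactions, counted together) of this reaction's class: each is, as drawn, a 1,3-dipolar cycloaddition of a nitrone to an alkyne; they all pair a nitrone with a terminal alkyne; for each the path counted is the one that bonds the substituted carbon of the alkyne to the carbon end of the dipole. What changes across the card's reactions: the group on the nitrone's carbon and the group on the triple bond; apart from that they are drawn alike. At ωB97M-V/def2-TZVP//B3LYP-D3(BJ)/def2-SVP in the gas phase, all energies are electronic; a barrier counts from the separated molecules. Eight of ten barriers of the card lie between 7.8 kcal/mol and 16.5 kcal/mol; the median is 9.8 kcal/mol. On its own members, one left out at a time, the card's estimate errs by 2.6 kcal/mol on the mean and stays within two kcal/mol for 53% of them. For this reaction the estimate, the median of the other members, is 9.6 kcal/mol. 12.4 kcal/mol is the barrier from this reaction's own calculation. The range of eight in ten of the card's barriers has this one inside it. At 2.8 kcal/mol too low, the estimate's miss is about as large as the card's mean error of 2.6 kcal/mol. At the saddle point, in eight of ten of the card's reactions C6-C2 measures between 2.22 Å and 2.32 Å; the card's estimate is 2.25 Å, the calculated length 2.22 Å; in eight of ten of the card's reactions O4-C8 measures between 1.95 Å and 2.09 Å; the card's estimate is 2.02 Å, the calculated length 2.09 Å.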